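`COc1ccc(-c2ccc[n:2]c2)cc1.[CH2:8]1[O:9][O:7]1`

The bonds to be made and broken are N2-O9, O9-O7 and O9-C8, in `COc1ccc(-c2ccc[n:2]c2)cc1.[CH2:8]1[O:9][O:7]1>>COc1ccc(-c2ccc[n+:2]([O-:9])c2)cc1.[CH2:8]=[O:7]`. As drawn, from left to right, this step is an oxidation of a pyridine at nitrogen to its N-oxide by a dioxirane. N2-O9 is the new bond on the product side, and O9-O7 and O9-C8 are gone. The pyridine `COc1ccc(-c2ccc[n:2]c2)cc1` consists of two six-membered rings joined by a single carbon-carbon bond: a pyridine ring, whose one nitrogen is N2, and a benzene ring. That link starts at a pyridine carbon separated from N2 by one ring carbon, and a methoxy group stands para to it on the benzene ring. N2 has two ring carbons as neighbours, carries no hydrogen and bears no formal charge. The dioxirane `[CH2:8]1[O:9][O:7]1` is a three-membered ring of C8, O9 and O7, in which C8 bears two hydrogens and each oxygen is bonded to the other oxygen and to C8. Two of the three ring bonds break, and O9 passes from C8 and O7 to N2. In the product `COc1ccc(-c2ccc[n+:2]([O-:9])c2)cc1`, O9 is a terminal atom with N2 as its one neighbour; N2 bears a formal positive charge and O9 a formal negative charge, which leaves the molecule neutral overall. The second product, `[CH2:8]=[O:7]`, is formaldehyde, built from C8, O7 and the two hydrogens on C8. O7-C8 rises to a double bond. Reaction energies are differences between the separate, relaxed molecules of the two sides; all energies are electronic energies in the gas phase; the geometries come from B3LYP-D3(BJ)/def2-SVP and stay the same at both levels. At B3LYP/def2-SVP this step's reaction energy is -33.8 kcal/mol; at B3LYP-D3(BJ)/def2-SVP it is -34.6 kcal/mol; the shift is -0.8 kcal/mol. Within the class, over 36 counted steps, the median shift is -0.7 kcal/mol, with eight of ten between -1.3 kcal/mol and -0.3 kcal/mol; this step, one of those counted, lies inside that span. Given a further step of the class, its reaction energy at B3LYP/def2-SVP less 0.7 kcal/mol stands for the one at B3LYP-D3(BJ)/def2-SVP; 0.6 kcal/mol is the margin, as far as that span reaches from the median; that margin is on the change of level alone; the margin, 0.6 kcal/mol, is more than half of the median's 0.7 kcal/mol: the rule tells which way the reaction energy shifts rather than by how much. For this step the rule yields -33.8 kcal/mol less 0.7 kcal/mol, that is -34.5 kcal/mol, where B3LYP-D3(BJ)/def2-SVP gives -34.6 kcal/mol; the two values lie 0.1 kcal/mol apart, inside the margin; taken over unchanged, the value at B3LYP/def2-SVP would lie 0.8 kcal/mol from the one at B3LYP-D3(BJ)/def2-SVP.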